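Start with what you can read off the drawing, and look at which groups sit on the reacting atoms in `CC[N+:2](=[CH2:9])[O-:8].N#CC[N:6]=[CH2:4]>>CC[N:2]1[CH2:9][N:6](CC#N)[CH2:4][O:8]1`. As drawn, from left to right, this step is a 1,3-dipolar cycloaddition of a nitrone to an imine. Take the nitrone, `CC[N+:2](=[CH2:9])[O-:8]`, and ask what N2 carries. You find an ethyl group, a formal positive charge, a double bond to C9 and a single bond to O8, and O8 bears the formal negative charge. And C9? It is a methylene end, with two hydrogens and no other group on it.

Now turn to the imine, `N#CC[N:6]=[CH2:4]`. Its N6 carries a cyanomethyl group: a methylene carbon stands between N6 and the cyano group. N6 is double-bonded to C4, and C4 is a methylene end as well.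

Which atoms meet? Read the labels across the arrow. C9 of the nitrone meets N6 of the imine, and C9-N6 is a new bond. O8 of the nitrone meets C4 of the imine, and O8-C4 is a new bond as well. What becomes of the two double bonds? C9-N2 drops to a single bond, and N6-C4 drops to a single bond.

What is new in the product, `CC[N:2]1[CH2:9][N:6](CC#N)[CH2:4][O:8]1`? It has a ring of five atoms, running from N2 through C9, N6, C4 and O8 back to N2, and it carries no formal charges. N2 bears its ethyl group and N6 its cyanomethyl group, and each of these nitrogens now has three single bonds.

Gas phase, electronic energies, barriers from the separated molecules; the geometries come from B3LYP-D3(BJ)/def2-SVP. The transition state computed for this step is the exo one. This step's barrier reads 6.9 kcal/mol at B3LYP-D3(BJ)/def2-SVP and 9.7 kcal/mol at ωB97M-V/def2-TZVP, a move by +2.8 kcal/mol. That move has a median of +3.3 kcal/mol in its class (56 steps computed alike) and runs from +2.1 kcal/mol to +4.5 kcal/mol in eight of ten: this step lies inside that span. What to allow for on a next step of this class computed alike: 1.2 kcal/mol around the barrier at B3LYP-D3(BJ)/def2-SVP with the class's median added, as in eight of ten or more of these steps. This step's own sum, 10.2 kcal/mol, misses its barrier at ωB97M-V/def2-TZVP by 0.5 kcal/mol: within the allowance; taken as it is, the barrier at B3LYP-D3(BJ)/def2-SVP misses that at ωB97M-V/def2-TZVP by 2.8 kcal/mol; this step is one of the 56 steps counted.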